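`C[N:3](C#N)[O:5][CH3:6]`

Notes to self on the methyl shift series. Start with what is drawn. Every member has a nitrogen, N3, joined to an oxygen, O5, and O5 carries the methyl carbon C6. N3 also carries a methyl group of its own and one further group, and that further group is the only thing that varies. Written out for the cyano member, the reaction is `C[N:3](C#N)[O:5][CH3:6]>>C[N+:3](C#N)([O-:5])[CH3:6]`. The bond C6-O5 breaks and the bond C6-N3 forms. In the product N3 has four substituents and a formal positive charge, and O5 is left with a formal negative charge.

The varied group sits directly on N3, one bond away from O5 and not attached to C6 at all. The four reactants are `[CH3:6][O:5][N:3](C)C#N`, `[H]/N=C(\C)[N:3](C)[O:5][CH3:6]`, `[CH3:6][O:5][N:3](C)N(C)C` and `[CH3:6][O:5][N:3](C)C(C)(C)O`. As drawn, they fall into groups by the atom bonded to N3. In the cyano member that atom is a carbon with a triple bond to nitrogen. In the 1-iminoethyl member it is a carbon with a double bond to nitrogen. In the dimethylamino member it is a second nitrogen bearing two methyl groups. In the 2-hydroxypropan-2-yl member it is a saturated carbon bearing two methyl groups and a hydroxyl group.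

Before any numbers, the blind forecast. The forecaster reasoned that the lone pair on N3 would be turning into the new bond to the migrating carbon. It reasoned that the barrier should depend on how available that lone pair is and on how well the group on N3 would tolerate the separated charges. The tertiary alkyl group was expected to leave the lone pair localised on N3, and the forecaster thought that this member would have the smallest barrier. The forecaster argued that a neighbouring nitrogen lone pair should make N3 a stronger nucleophile, but it mistakenly thought that repulsion between the lone pairs would offset part of the gain once N3 turns positive; in fact that repulsion is relieved as the lone pair on N3 becomes the new bond. The forecaster expected that the dimethylamino member would come just above the alkyl case. The forecaster pictured the 1-iminoethyl group drawing the lone pair into its double bond, and it expected a clearly greater barrier there. The cyano group was expected to pull on the lone pair hardest of the four, and the forecaster judged that its barrier would be the greatest.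

Now the energies, and the convention comes once: what follows is electronic energy at ωB97M-V/def2-TZVP on geometries from B3LYP-D3(BJ)/def2-SVP in the gas phase wherever nothing else is named, with each barrier counted from the minimum at the reactant end of the path. On the ranking of the four: the blind forecast that the barriers would rise in the order the 2-hydroxypropan-2-yl member, the dimethylamino member, the 1-iminoethyl member and the cyano member holds as far as the calculation tells them apart: in rising order of the barrier in electronic energy above the minimum at the reactant end of the path at ωB97M-V/def2-TZVP//B3LYP-D3(BJ)/def2-SVP in the gas phase: the 2-hydroxypropan-2-yl member, 73.5 kcal/mol, and the dimethylamino member, 74.0 kcal/mol, about the same; the 1-iminoethyl member, 75.3 kcal/mol; the cyano member, 77.6 kcal/mol. The spread across the series comes out as a range of 4.1 kcal/mol between the lowest and the highest value of the barrier in electronic energy above the minimum at the reactant end of the path at ωB97M-V/def2-TZVP//B3LYP-D3(BJ)/def2-SVP in the gas phase in the series.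

Does the reaction energy go along with the barrier here? The computed values are, in rising order of the reaction energy in electronic energy between the minima at the two ends of the path at ωB97M-V/def2-TZVP//B3LYP-D3(BJ)/def2-SVP in the gas phase: the 2-hydroxypropan-2-yl member, 12.1 kcal/mol, and the dimethylamino member, 13.0 kcal/mol, about the same; the 1-iminoethyl member, 18.3 kcal/mol; the cyano member, 26.6 kcal/mol.

Among the four members, in every pair that differs in both, the lower barrier in electronic energy above the minimum at the reactant end of the path at ωB97M-V/def2-TZVP//B3LYP-D3(BJ)/def2-SVP in the gas phase goes with the lower reaction energy between the minima at the two ends of the path.

Next, the bonds at the saddle point. A definition is needed for this part: by bond order is meant the Wiberg bond order in the IAO basis, by charge the IAO charge, at B3LYP-D3(BJ)/def2-SVP. On its position along the path, the transition state is central in all four members. For the cyano member, C6-N3 has made 53% of its change in bond order at the transition state of the cyano member, and C6-O5 has made 67% of its change in bond order. For the 2-hydroxypropan-2-yl member, C6-N3 has made 55% of its change in bond order at the transition state of the 2-hydroxypropan-2-yl member, and C6-O5 has made 62% of its change in bond order.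

What about the charge on N3, the atom that bears the varied group? The calculation lists the members in rising order of the charge on N3 at the transition state: the 2-hydroxypropan-2-yl member, 0.03 e; the cyano member, 0.07 e, and the 1-iminoethyl member, 0.08 e, about the same; the dimethylamino member, 0.13 e.

Among the four members, in two of the four pairs that differ in both, the lower barrier in electronic energy above the minimum at the reactant end of the path at ωB97M-V/def2-TZVP//B3LYP-D3(BJ)/def2-SVP in the gas phase goes with the less positive charge on N3 at the transition state, in the other two with the more positive: the two do not go one way together; in one further pair the barrier differs though that charge does not.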